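The drawing shows a chain of carbon, nitrogen and carbon with a methyl group and a hydroxy group on each of the two carbons, and a methoxy group on one of them: `C[O:4][C@@:9](C)(O)/[N:5]=[C:7](/C)O>>C[O:4][C@:7](C)(O)/[N:5]=[C:9](/C)O`.

Sorted by what happens to the bonds, this step stands with steps that start from one molecule, from a public data set, recomputed at one level, in which likewise a carbon-oxygen bond forms, a carbon-oxygen bond breaks, a carbon-nitrogen single bond becomes a double bond and a carbon-nitrogen double bond becomes a single bond. Of a structure only the changing bonds, and which of them have an atom in common, decide on membership; 9 non-hydrogen atoms is the largest member's size.

The reactant is one open-chain molecule, and its chain runs through C9, N5 and C7. C9 is the tetrahedral carbon: it bears the methoxy group through O4, a methyl group, a hydroxy group and a single bond to N5. C7 is the trigonal carbon, joined to N5 by a double bond and bearing a methyl group and a hydroxy group. O4 carries a methyl group of its own, and the drawn path from O4 through C9 and N5 to C7 is three bonds long. In the step, C7-O4 forms and C9-O4 breaks, while C7-N5 drops to a single bond and C9-N5 rises to a double bond. At the saddle point the reacting atoms form a ring of four atoms. The product has C7 as its tetrahedral carbon, bearing the methoxy group, and C9 as its trigonal carbon. Stripped of labels, the product has the connectivity of the reactant, and the drawn configuration at its tetrahedral carbon is the opposite one.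

In this class one molecule passes through the saddle point; level, geometries and harmonic frequencies: B3LYP-D3(BJ)/def2-SVP, gas phase; both barriers count from the minimum at the reactant end of the path. At absolute zero the vibrations still hold energy, the zero-point energy; its change up to the saddle point corrects the electronic barrier. This step has an electronic barrier of 43.4 kcal/mol; with zero-point energy it stands at 41.2 kcal/mol: a correction of -2.2 kcal/mol. Among 66 steps of this class the correction runs from -2.8 kcal/mol to -1.3 kcal/mol in four cases of five, with -2.2 kcal/mol as its median; the step told here lies inside that range. Taking 2.2 kcal/mol off the electronic barrier of each of these steps gave the one with zero-point energy to within 0.9 kcal/mol in at least four cases in five: the margin to keep. Checked on this step itself: 41.2 kcal/mol from the rule, 41.2 kcal/mol from the calculation, a distance of 0.0 kcal/mol, inside the margin.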